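In `[CH:1]#[N+:7][CH2-:5].COC[C:4]#[C:2]C>>COC[C:4]1=[C:2](C)[CH2:5][N:7]=[CH:1]1`, which bonds change between which atoms, and how far apart do the barriers of this step lie in two kinds of calculation?

C1-C4 and C5-C2 are the bonds to be made, and the drawing breaks none. As drawn, from left to right, this step is a 1,3-dipolar cycloaddition of a nitrile ylide to an alkyne. The nitrile ylide is a chain of three atoms: C1 carries one hydrogen and a triple bond to N7, N7 bears the formal positive charge, and C5, a methylene end, bears the formal negative charge. The alkyne has C4 carrying a methoxymethyl group and C2 carrying a methyl group. C4-C2 drops to a double bond. The product is an uncharged five-membered ring closed by the two new bonds: C1 is now doubly bonded to N7, and C5 is a ring methylene between N7 and C2.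

Both barriers are electronic energies in the gas phase, counted from the complex of the two partners, on geometries from B3LYP-D3(BJ)/def2-SVP. The barrier of this step: 13.5 kcal/mol at B3LYP/def2-SVP; 10.8 kcal/mol at B3LYP-D3(BJ)/def2-SVP; the move, -2.7 kcal/mol. Of its class 42 steps are computed alike: for them that move has a median of -1.7 kcal/mol, and eight of ten lie between -2.8 kcal/mol and -0.5 kcal/mol: this step lies inside that span. For a next step of this class computed alike, add the class's median to its barrier at B3LYP/def2-SVP and allow 1.2 kcal/mol either way for the barrier at B3LYP-D3(BJ)/def2-SVP: it held in eight of ten or more of these steps. This step's own barriers, 13.5 kcal/mol at B3LYP/def2-SVP and 10.8 kcal/mol at B3LYP-D3(BJ)/def2-SVP, differ by 2.7 kcal/mol; adding the median gives 11.8 kcal/mol and leaves 1.0 kcal/mol: within the allowance. The 42 steps counted include this step.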